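`C=C[N:4]=[N+:9]=[N-:1].CCC(=O)/[CH:7]=[CH:8]/C`

Student: How high is the barrier of this step, and how much does that number depend on the level of theory?

Tutor: Let us begin with the ring of five reacting atoms at the saddle point, N4, N9, N1, C7 and C8, and with the reaction as drawn: `C=C[N:4]=[N+:9]=[N-:1].CCC(=O)/[CH:7]=[CH:8]/C>>C=C[N:4]1[N:9]=[N:1][C@H:7](C(=O)CC)[C@H:8]1C`. As drawn, from left to right, this step is a 1,3-dipolar cycloaddition of an azide to an alkene.

Now read the structures from left to right. The vinyl group stays on N4, at one end of the chain of three nitrogens. N9 stands in the middle of that chain with the formal positive charge, and N1 stands at the other end with the formal negative charge. In the alkene, C7 bears the carbonyl group and C8 bears the methyl group. Two bonds form, N4-C8 and N1-C7. C8-C7 drops to a single bond, and N4-N9 drops to a single bond. In the transition state the shape is s-cis: the carbonyl group on C7 has its oxygen on the same side of its bond to C7 as the double bond C8-C7.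

The saddle point and the minima on both sides were optimised at B3LYP-D3(BJ)/def2-SVP, in gas phase, and every other level here is a single point on those geometries. What does going to each other level do to the barrier? And what are the barriers and the reaction energies themselves?

Unless something else is named, barriers are counted from the separated molecules and given in electronic energy, in the gas phase, at B3LYP-D3(BJ)/def2-SVP.

Start with the level whose name opens like that of the geometry's own level. With B3LYP-D3(BJ)/def2-SVP as the reference, B3LYP/6-31G(d)//B3LYP-D3(BJ)/def2-SVP gives a barrier, counted from the separated molecules, that is 6.8 kcal/mol higher, in electronic energy in the gas phase. Take next the level that keeps the basis set of the geometry's own level. With B3LYP-D3(BJ)/def2-SVP as the reference, PBE0-D3(BJ)/def2-SVP//B3LYP-D3(BJ)/def2-SVP moves the barrier, counted from the separated molecules, by no more than 0.1 kcal/mol, in electronic energy in the gas phase: the two values count as about the same. The last two levels share one basis set. With B3LYP-D3(BJ)/def2-SVP as the reference, M06-2X/def2-TZVP//B3LYP-D3(BJ)/def2-SVP gives a barrier, counted from the separated molecules, that is 8.8 kcal/mol higher, in electronic energy in the gas phase. Then comes the other of that pair. With B3LYP-D3(BJ)/def2-SVP as the reference, ωB97M-V/def2-TZVP//B3LYP-D3(BJ)/def2-SVP gives a barrier, counted from the separated molecules, that is 6.3 kcal/mol higher, in electronic energy in the gas phase.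

Here are the barriers, in the same order of levels. For the geometry's own level, the calculation gives a 10.6 kcal/mol barrier in electronic energy above the separated molecules at B3LYP-D3(BJ)/def2-SVP in the gas phase. Beside it stands a 17.4 kcal/mol barrier in electronic energy above the separated molecules at B3LYP/6-31G(d)//B3LYP-D3(BJ)/def2-SVP in the gas phase. The same saddle point carries a 10.5 kcal/mol barrier in electronic energy above the separated molecules at PBE0-D3(BJ)/def2-SVP//B3LYP-D3(BJ)/def2-SVP in the gas phase. Next comes a 19.4 kcal/mol barrier in electronic energy above the separated molecules at M06-2X/def2-TZVP//B3LYP-D3(BJ)/def2-SVP in the gas phase. The list closes with a 16.9 kcal/mol barrier in electronic energy above the separated molecules at ωB97M-V/def2-TZVP//B3LYP-D3(BJ)/def2-SVP in the gas phase.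

Now the reaction energies, taken in that order again. The geometry's own level gives a reaction energy of -28.6 kcal/mol in electronic energy between the separate, relaxed molecules of the two sides at B3LYP-D3(BJ)/def2-SVP in the gas phase. Beside it stands a reaction energy of -22.4 kcal/mol in electronic energy between the separate, relaxed molecules of the two sides at B3LYP/6-31G(d)//B3LYP-D3(BJ)/def2-SVP in the gas phase. The same two sides carry a reaction energy of -36.4 kcal/mol in electronic energy between the separate, relaxed molecules of the two sides at PBE0-D3(BJ)/def2-SVP//B3LYP-D3(BJ)/def2-SVP in the gas phase. Next comes a reaction energy of -28.3 kcal/mol in electronic energy between the separate, relaxed molecules of the two sides at M06-2X/def2-TZVP//B3LYP-D3(BJ)/def2-SVP in the gas phase. The list closes with a reaction energy of -31.4 kcal/mol in electronic energy between the separate, relaxed molecules of the two sides at ωB97M-V/def2-TZVP//B3LYP-D3(BJ)/def2-SVP in the gas phase.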